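`C/[N:2]=[CH:3]/[NH:6][C:1]#N`

Four atoms, N2, C3, N6 and C1, form the ring in which the bonds change at the saddle point of the reaction `C/[N:2]=[CH:3]/[NH:6][C:1]#N>>[H]/[N:6]=[CH:3]/[N:2](C)[C:1]#N`. In the reactant, N2 carries the methyl group and a double bond to C3, while N6 carries a hydrogen and, through C1, the cyano group. The cyano group passes from one nitrogen to the other. The bond N2-C1 forms and the bond N6-C1 breaks in the same step. N6-C3 rises to a double bond, and C3-N2 drops to a single bond.

The saddle point and the minima on both sides were optimised at B3LYP-D3(BJ)/def2-SVP in the gas phase. Two further levels, B3LYP/def2-SVP and M06-2X/def2-TZVP, enter as single points on those geometries. How high is the barrier to this shift at each of the three levels? What does the reaction energy come to? By how much does each single-point barrier differ from the one at the geometry's own level?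

Energies are given in electronic energy at B3LYP-D3(BJ)/def2-SVP in the gas phase, unless something else is named, and a barrier is counted from the minimum at the reactant end of the path. The calculation assigns the shift of the cyano group a 45.0 kcal/mol barrier in electronic energy above the minimum at the reactant end of the path at B3LYP-D3(BJ)/def2-SVP in the gas phase. The first single point gives the step a 45.4 kcal/mol barrier in electronic energy above the minimum at the reactant end of the path at B3LYP/def2-SVP//B3LYP-D3(BJ)/def2-SVP in the gas phase. The second single point gives it a 46.7 kcal/mol barrier in electronic energy above the minimum at the reactant end of the path at M06-2X/def2-TZVP//B3LYP-D3(BJ)/def2-SVP in the gas phase.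

Now the two ends of the path, `C/N=C/NC#N` and `[H]/N=C/N(C)C#N`. Between them the calculation places a 1.0 kcal/mol reaction energy in electronic energy between the minima at the two ends of the path at B3LYP-D3(BJ)/def2-SVP in the gas phase. The first single point yields a 1.8 kcal/mol reaction energy in electronic energy between the minima at the two ends of the path at B3LYP/def2-SVP//B3LYP-D3(BJ)/def2-SVP in the gas phase. The second yields a 0.3 kcal/mol reaction energy in electronic energy between the minima at the two ends of the path at M06-2X/def2-TZVP//B3LYP-D3(BJ)/def2-SVP in the gas phase.

What remains is the distance from the geometry's own level to each single point, taken in the same order. In electronic energy in the gas phase, the change from B3LYP-D3(BJ)/def2-SVP to B3LYP/def2-SVP//B3LYP-D3(BJ)/def2-SVP moves the barrier, counted from the minimum at the reactant end of the path, by 0.4 kcal/mol, which counts as about the same. Turning to the second single point, in electronic energy in the gas phase, the change from B3LYP-D3(BJ)/def2-SVP to M06-2X/def2-TZVP//B3LYP-D3(BJ)/def2-SVP raises the barrier, counted from the minimum at the reactant end of the path, by 1.7 kcal/mol.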